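The bonds to be made and broken can be read from `C[Si-:4](C)[S@H+:3]C1(c2ccccc2Cl)CC1>>C[SiH:4](C)[S:3]C1(c2ccccc2Cl)CC1`: S3-H3 breaks and Si4-H3 forms. The step drawn here, read from left to right, is a shift of a hydrogen from sulfur to silicon in the Lewis adduct of a silylene with a single thiol molecule, the second half of the insertion into the S-H bond, computed in the gas phase.

Before any number, what stands around the reacting atoms? Si4 carries two methyl groups and is bonded to S3. S3 carries H3 and a carbon of a cyclopropane ring. That ring carbon also bears a benzene ring with chlorine on the position next to the attachment point. The drawing has a formal minus on Si4 and a formal plus on S3, and neither charge remains on the right. S3 and Si4 are neighbours, so H3 only has to pass from one atom to the atom beside it.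

A sceptic needs several things settled here. Where is H3 at the saddle point? Has either bond moved further than the other? What happens to the charges? What does the passage cost?

Start with the distances. The path opens with S3-H3 at 1.35 Å at the reactant end of the path, and it closes with Si4-H3 at 1.49 Å at the product end of the path. The optimised saddle point has lengths of 1.67 Å for Si4-H3 and 1.64 Å for S3-H3 at the transition state.

How far has each bond come on its own scale? A measure is needed for that, and the charges are IAO charges and the bond orders are of Wiberg's kind, in the IAO basis, at B3LYP-D3(BJ)/def2-SVP. The saddle point carries an Si4-H3 bond order of 0.53 at the transition state and an S3-H3 bond order of 0.42. In the calculation, Si4-H3 has covered 59% of the way to its product bond order, and S3-H3 has covered 58% of the way to its product bond order. Which of the two has come further? Si4-H3 and S3-H3 are about equally far along at the transition state.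

Where between the two ends does this structure lie, and is there any halt on the way? The saddle point is central, and the path runs in one stage.

And Si4-S3, drawn single on both sides? The saddle point gives it an Si4-S3 bond order of 0.65 at the transition state.

Do the computed charges look like the formal ones, and which atom takes up electrons as H3 moves? The reactant end has Si4 with a charge of 0.27 e at the reactant end of the path and S3 with a charge of 0.19 e. The saddle point has Si4 with a charge of 0.54 e at the transition state and S3 with a charge of -0.08 e.

Only now comes the cost, and with it the terms of the count: here the level is ωB97X-D/def2-TZVP//B3LYP-D3(BJ)/def2-SVP in the gas phase, energies are told in electronic energy and a barrier is measured from the reactant at its lowest located minimum, save where something else is named. Does the height of the barrier hang on the method chosen? Across the methods tried, the barrier in electronic energy above the reactant at its lowest located minimum in the gas phase, always with the saddle point and the minima on both sides as optimised at B3LYP-D3(BJ)/def2-SVP, comes to 12.1 kcal/mol at B3LYP-D3(BJ)/def2-SVP, 11.9 kcal/mol at B3LYP/6-31G(d), 13.1 kcal/mol at B3LYP-D3(BJ)/6-31G(d), 13.5 kcal/mol at ωB97X-D/6-311+G(d,p) and 13.7 kcal/mol at ωB97X-D/def2-TZVP.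

Does a surrounding medium change the picture? At B3LYP-D3(BJ)/def2-SVP, in electronic energy, the SMD (solvation model based on density) continuum model of acetonitrile in place of the gas phase raises the barrier, counted from the reactant at its lowest located minimum, by 2.2 kcal/mol.

Where does the step end? The calculation arrives at a reaction energy that comes to -56.2 kcal/mol between the reactant and the product, each at its lowest located minimum, in electronic energy at ωB97X-D/def2-TZVP//B3LYP-D3(BJ)/def2-SVP in the gas phase.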